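What stands on the atoms of `CCOC(=O)[C:9]1=[C:6](C(=O)OC)[CH2:8][N:5]=[N:3][CH2:1]1`? The drawn molecule is a ring of six atoms, running C1, N3, N5, C8, C6, C9 and back to C1. C9 carries the ethyl ester group and C6 the methyl ester group, and a double bond joins these two carbons. C1 and C8 are methylene carbons with two hydrogens each and no other group. Each of them stands between a nitrogen and an ester-bearing carbon. N3 and N5 are joined by a double bond and carry no substituent.

What comes out at the other end? The products as drawn are `CCOC(=O)[C:9]([C:6](C(=O)OC)=[CH2:8])=[CH2:1]` and `N#N`. The ring is gone. The two nitrogens have left as one molecule, and the four carbons remain as an open chain, C1, C9, C6, C8, with a methylene group at each end and an ester group on each inner carbon.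

Which bonds have to change on the way? Both carbon-nitrogen bonds of the ring are lost: C8-N5 breaks and C1-N3 breaks. No new connection between atoms appears, so the rest of the change lies in bond orders. C8-C6 rises to a double bond, and so does C9-C1. C6-C9 drops to a single bond. N3-N5 rises to a triple bond. No hydrogen moves, and both ester groups stay on the carbons that held them in the ring.

How high is the barrier for this step? Each number in a solvent rests on single points at the gas-phase geometries, in electronic energy at B3LYP-D3(BJ)/def2-SVP, and is set against the gas phase; the barrier is counted from the minimum at the reactant end of the path; up to 0.5 kcal/mol counts as about the same. The calculation arrives at a barrier of 10.0 kcal/mol in the gas phase.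

What becomes of that figure in other surroundings? With the conductor-like model, acetonitrile raises the barrier by 1.5 kcal/mol; toluene raises it by 0.9 kcal/mol. With SMD, acetonitrile raises the barrier by 2.5 kcal/mol; toluene raises it by 1.5 kcal/mol. The two continuum models part most for acetonitrile: SMD gives a barrier 1.0 kcal/mol higher than the conductor-like model.

What do the atoms themselves carry at the saddle point? By charge is meant the IAO charge. The labelled atoms are C1, N3, N5, C8, C6 and C9, the ring atoms as drawn: at them C8-N5 and C1-N3 break, C8-C6 and C9-C1 rise to double bonds, N3-N5 rises to a triple bond and C6-C9 drops to a single bond. At the transition state the labelled atoms bear about as much charge, signs aside, as at the reactant end of the path. In every 100 steps computed alike whose labelled atoms bear about as much charge, signs aside, at the transition state, acetonitrile in the conductor-like model lowers the barrier in 46, raises it in 18 and leaves it about the same in 36: this step belongs to the 18 with the higher barrier; in SMD acetonitrile raises this step's barrier.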